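`CC[CH:3]=[N+:5]=[N-:9].FC(F)(F)[C:8]#[CH:4]`

Which bonds have to be made and broken among C3, N5, N9, C4 and C8 when the two molecules of `CC[CH:3]=[N+:5]=[N-:9].FC(F)(F)[C:8]#[CH:4]>>CC[C@H:3]1[N:5]=[N:9][CH:4]=[C:8]1C(F)(F)F` join, and what does each molecule bring to the step?

The step drawn here, read from left to right, is a 1,3-dipolar cycloaddition of a diazo compound to an alkyne.

Two bonds have to be made: C3-C8 forms between the diazo carbon and the internal alkyne carbon, and N9-C4 forms between the terminal nitrogen and the terminal alkyne carbon. Neither of the bonds to be broken separates its two atoms. C3-N5 drops to a single bond, and C8-C4, drawn triple in the alkyne, stands as a double bond in the product. The diazo compound is a chain of C3, N5 and N9, with a formal positive charge on N5 and a formal negative charge on N9; C3 carries an ethyl group and one hydrogen. The alkyne has its triple bond at the end of the molecule: C8 carries the trifluoromethyl group and C4 carries one hydrogen. The product is a single molecule with a ring of five atoms, C3, N5, N9, C4 and C8, and it is drawn with no formal charges. The ethyl and trifluoromethyl groups stand on adjacent ring atoms. C3 is a stereocentre in the product, drawn with one configuration.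

The level is B3LYP-D3(BJ)/def2-SVP in the gas phase, for geometries and harmonic frequencies too; in this class two molecules become one; each reaction energy is the difference between the separate, relaxed molecules of the two sides: what the product side has, less what the reactant side has. This step's reaction energy is -63.3 kcal/mol in electronic energy and -58.3 kcal/mol with zero-point energy: a correction of +5.0 kcal/mol. The correction is a change in zero-point energy, the energy that every vibration keeps even at absolute zero: where two molecules join, part of their translation and rotation turns into new vibrations, which add to the product side's zero-point energy. Class aside, over 22,029 computed steps in which two molecules become one, none larger than 28 non-hydrogen atoms, the middle one of the corrections is +4.5 kcal/mol; four in five stay between +3.4 kcal/mol and +5.6 kcal/mol; for a step whose class is not counted, that gives: electronic reaction energy plus 4.5 kcal/mol, margin 1.1 kcal/mol. That margin comes from the classes counted, most of them cycloadditions, and holds less often outside them. Within the class, over 479 counted steps, the correction has its median at +4.5 kcal/mol; +3.7 kcal/mol to +5.4 kcal/mol holds four of five; this step lies inside that range. To estimate the reaction energy with zero-point energy of a further step of this class, add 4.5 kcal/mol to its electronic reaction energy and allow 0.9 kcal/mol, that range's farthest reach from its median; what the margin covers is the correction's spread, not the error of a reaction energy. On this step, by the count of molecules alone, -63.3 kcal/mol plus 4.5 kcal/mol gives -58.8 kcal/mol, 0.5 kcal/mol from the computed -58.3 kcal/mol: inside the count's margin of 1.1 kcal/mol. The class's rule yields -63.3 kcal/mol plus 4.5 kcal/mol, that is -58.8 kcal/mol, and leaves 0.5 kcal/mol to the computed -58.3 kcal/mol: inside the class's margin of 0.9 kcal/mol; here the two rules come equally near.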